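What sits on the reacting atoms of the bicycle in `COC[C:2]1=[CH:1][C@H:3]2O[C@@H:8]1[CH:5]=[CH:7]2>>COC[C:2]#[CH:1].o1[cH:3][cH:7][cH:5][cH:8]1`? C2 carries the methoxymethyl group, the one carbon substituent on the skeleton. C1, its partner in a carbon-carbon double bond, carries one hydrogen. C3 and C8 are the bridgehead carbons: each carries one hydrogen and each is bonded to the bridging oxygen. C3 stands next to C1, and C8 stands next to C2. C5 and C7 make up the second double bond, with one hydrogen on each; C7 is bonded to C3 and C5 to C8.

How are these atoms joined into rings? The oxygen links C3 and C8, and two five-membered rings share that link: one runs through C1 and C2, the other through C5 and C7. The six carbons by themselves form a six-membered ring.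

Which bonds must break to reach the right-hand side? That side shows two molecules: an alkyne made of C1, C2 and the methoxymethyl group, and furan, made of the oxygen with C3, C7, C5 and C8. Only C3-C1 and C8-C2 join these two sets of atoms, so both bonds break, and no new bond forms.

What happens to the bonds that stay? C2-C1 rises to a triple bond, with the hydrogen still on C1 and the methoxymethyl group still on C2. In furan, written with alternating bonds, C3-C7 and C5-C8 rise to double bonds and C7-C5 drops to a single bond. Both carbon-oxygen bonds of the bridge stay, and the bridging oxygen becomes the ring oxygen of furan.

How high is the barrier to this split into two molecules? Energies are electronic, at B3LYP-D3(BJ)/def2-SVP; the barrier is counted from the minimum at the reactant end of the path; each number in a solvent rests on single points at the gas-phase geometries and is set against the gas phase; 0.5 kcal/mol or less counts as about the same. The calculation gives this step a barrier of 34.7 kcal/mol in the gas phase. Acetonitrile raises the barrier by 0.3 kcal/mol in the conductor-like model and raises it by 0.8 kcal/mol in SMD: the first counts as about the same as in the gas phase. Toluene raises the barrier by 0.1 kcal/mol in the conductor-like model and raises it by 1.0 kcal/mol in SMD: the first counts as about the same as in the gas phase. In the conductor-like model the barrier comes out about the same in acetonitrile and in toluene: 0.2 kcal/mol apart.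

By charge is meant the IAO charge. The labelled atoms are the carbons C1, C2, C3, C5, C7 and C8 of the bicycle: C3-C1 and C8-C2 break, C2-C1 gains triple-bond character, C3-C7 and C5-C8 gain double-bond character, and C7-C5 drops to a single bond. At the transition state the labelled atoms bear about as much charge, signs aside, as at the reactant end of the path. In every 100 steps computed alike whose labelled atoms bear about as much charge, signs aside, at the transition state, acetonitrile in the conductor-like model lowers the barrier in 51, raises it in 16 and leaves it about the same in 33: this step belongs to the 33 with about the same barrier; in SMD acetonitrile raises this step's barrier.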